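One molecule, `C[N+:6](=[CH2:2])[N-:7]C(=O)C(F)(F)F`, holds a chain of three atoms. C2 is a methylene end, double-bonded to N6. N6, the middle atom, bears a methyl group and the formal positive charge. N7 bears the formal negative charge and is bonded to a carbonyl carbon that carries the trifluoromethyl group. The other molecule, `CS(=O)(=O)/[CH:4]=[CH:9]/C`, is an alkene: C4 bears the methylsulfonyl group and C9 bears a methyl group. Each end of the chain has to bond to an alkene carbon, and there are two ways of pairing them. In `C[N+:6](=[CH2:2])[N-:7]C(=O)C(F)(F)F.CS(=O)(=O)/[CH:4]=[CH:9]/C>>CS(=O)(=O)[C@H:4]1[CH2:2][N:6](C)[N:7](C(=O)C(F)(F)F)[C@@H:9]1C`, C2-C4 and N7-C9 form. In `C[N+:6](=[CH2:2])[N-:7]C(=O)C(F)(F)F.CS(=O)(=O)/[CH:4]=[CH:9]/C>>CS(=O)(=O)[C@@H:4]1[N:7](C(=O)C(F)(F)F)[N:6](C)[CH2:2][C@H:9]1C`, C2-C9 and N7-C4 form. Either product is a five-membered ring with two adjacent nitrogens. On both pairings C2-N6 drops to a single bond and C4-C9 drops to a single bond. Each pairing goes by two names, endo and exo, and the same bonds form under either name. The name of a path also says where the methylsulfonyl-bearing carbon, C4, is bonded: at carbon means to C2, at nitrogen means to N7. That makes four paths. Which pairing and which name come with the smallest barrier? How far has each new bond come at each transition state? What charge do the alkene carbons carry there?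

For the bonds and atoms below, the charges are IAO charges and the bond orders are of Wiberg's kind, in the IAO basis, at B3LYP-D3(BJ)/def2-SVP. Take the pairing of C4 with C2 under the endo name. C2-C4 has made 39% of its change in bond order at the transition state of the endo methylsulfonyl-bearing carbon at carbon path, and N7-C9 has made 35% of its change in bond order. The exo name on this pairing brings a second pair of values. C2-C4 has made 37% of its change in bond order at the transition state of the exo methylsulfonyl-bearing carbon at carbon path, and N7-C9 has made 33% of its change in bond order. On the other pairing the bonds in question are C2-C9 and N7-C4. C2-C9 has made 39% of its change in bond order at the transition state of the exo methylsulfonyl-bearing carbon at nitrogen path, and N7-C4 has made 26% of its change in bond order. The endo name on this pairing has its own values. C2-C9 has made 30% of its change in bond order at the transition state of the endo methylsulfonyl-bearing carbon at nitrogen path, and N7-C4 has made 23% of its change in bond order.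

How high are these four transition states? For the energies that answer this, barriers are counted from the separated molecules; unless something else is named they are given in electronic energy, in the gas phase, at ωB97M-V/def2-TZVP//B3LYP-D3(BJ)/def2-SVP. Computed, the four paths stand in rising order of the barrier in electronic energy above the separated molecules at ωB97M-V/def2-TZVP//B3LYP-D3(BJ)/def2-SVP in the gas phase: the endo methylsulfonyl-bearing carbon at carbon path, 4.7 kcal/mol; the exo methylsulfonyl-bearing carbon at carbon path, 7.3 kcal/mol; the endo methylsulfonyl-bearing carbon at nitrogen path, 11.3 kcal/mol; the exo methylsulfonyl-bearing carbon at nitrogen path, 15.8 kcal/mol. Within the pairing of C4 with C2, the endo methylsulfonyl-bearing carbon at carbon path is favoured over the exo methylsulfonyl-bearing carbon at carbon path, of the paths computed. In the calculation, the barrier in electronic energy above the separated molecules at ωB97M-V/def2-TZVP//B3LYP-D3(BJ)/def2-SVP in the gas phase of the endo methylsulfonyl-bearing carbon at carbon path lies 2.6 kcal/mol below that of the exo methylsulfonyl-bearing carbon at carbon path. Under the endo name the two pairings stand apart as well: the barrier in electronic energy above the separated molecules at ωB97M-V/def2-TZVP//B3LYP-D3(BJ)/def2-SVP in the gas phase of the endo methylsulfonyl-bearing carbon at nitrogen path lies 6.6 kcal/mol above that of the endo methylsulfonyl-bearing carbon at carbon path. Over the four paths the calculation finds a range of 11.1 kcal/mol between the lowest and the highest value of the barrier in electronic energy above the separated molecules at ωB97M-V/def2-TZVP//B3LYP-D3(BJ)/def2-SVP in the gas phase in the series.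

In what do the transition states differ? As for their position on the path, the transition state is early in all four paths. On the pairing of C4 with C2, C2-C4 and N7-C9 are about equally far along at the transition state of the endo methylsulfonyl-bearing carbon at carbon path, and C2-C4 and N7-C9 are about equally far along at the transition state of the exo methylsulfonyl-bearing carbon at carbon path. The alkene carbons carry the next contrast. The calculation places -0.44 e on C4 at the transition state of the endo methylsulfonyl-bearing carbon at carbon path and -0.04 e on C9. The exo path on this pairing has -0.44 e on C4 at the transition state of the exo methylsulfonyl-bearing carbon at carbon path and -0.06 e on C9. The other pairing brings -0.33 e on C4 at the transition state of the exo methylsulfonyl-bearing carbon at nitrogen path and -0.14 e on C9. Its endo path has -0.33 e on C4 at the transition state of the endo methylsulfonyl-bearing carbon at nitrogen path and -0.14 e on C9.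

Turning to the products, the paths stand in rising order of the reaction energy in electronic energy between the separate, relaxed molecules of the two sides at ωB97M-V/def2-TZVP//B3LYP-D3(BJ)/def2-SVP in the gas phase: the endo methylsulfonyl-bearing carbon at nitrogen path, -49.4 kcal/mol; the endo methylsulfonyl-bearing carbon at carbon path, -44.1 kcal/mol, and the exo methylsulfonyl-bearing carbon at carbon path, -44.1 kcal/mol, about the same; the exo methylsulfonyl-bearing carbon at nitrogen path, -40.1 kcal/mol. Does the reaction energy go along with the barrier here? Among the four paths, in three of the five pairs that differ in both, the lower barrier in electronic energy above the separated molecules at ωB97M-V/def2-TZVP//B3LYP-D3(BJ)/def2-SVP in the gas phase goes with the lower reaction energy between the separate, relaxed molecules of the two sides, in the other two with the higher: the two do not go one way together; in one further pair the barrier differs though the reaction energy does not.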